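Which bonds have to be made and broken in the step `[CH:8]#[N+:4][S-:6].O=C(Oc1ccccc1)[CH:9]=[CH2:1]>>O=C(Oc1ccccc1)[C@@H:9]1[S:6][N:4]=[CH:8][CH2:1]1`, and what is its barrier? The step drawn here, read from left to right, is a 1,3-dipolar cycloaddition of a nitrile sulfide to an alkene.

Two bonds have to be made: C8-C1 and S6-C9. No bond has to be broken outright, but two multiple bonds each give up one bond order. C8-N4 is a triple bond in the nitrile sulfide and a double bond in the product, and C1-C9 drops to a single bond.

One reactant, `[CH:8]#[N+:4][S-:6]`, is the parent nitrile sulfide, a chain of three heavy atoms. C8 at one end bears one hydrogen, N4 in the middle carries the formal positive charge, and S6 at the other end carries the formal negative charge. The other reactant, `[CH2:1]=[CH:9]C(=O)Oc1ccccc1`, is phenyl acrylate. In it, C1 is the terminal methylene end of the alkene, and C9 is the inner alkene carbon, bearing one hydrogen and the ester group. The ester group consists of a carbonyl carbon joined to an oxygen that carries a phenyl ring, and none of its bonds are among those that change.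

The two ends of the chain take up the two alkene carbons: C8 bonds to the methylene end C1, and S6 bonds to the ester-bearing C9. N4 gains no new partner and stays between C8 and S6. The product, `O=C(Oc1ccccc1)[C@H:9]1[CH2:1][CH:8]=[N:4][S:6]1`, holds a new five-membered ring of S6, N4, C8, C1 and C9, and the formal charges are gone. S6 now bears two single bonds, one to N4 and one to C9, C8 keeps its hydrogen, and C9 is a stereocentre that carries the ester group.

Electronic energies in the gas phase, barriers from the complex of the two partners; both levels on geometries from B3LYP-D3(BJ)/def2-SVP. From the separated molecules this step's barrier at B3LYP-D3(BJ)/def2-SVP reads 0.1 kcal/mol; they first bind to a complex 9.0 kcal/mol below them, and from that complex the barriers here are counted. The depth of the complex is no sharp number here: in a double-zeta basis close partners borrow each other's basis functions, and that lowers both the complex and the transition state by a few kcal/mol against the separated molecules. The barrier of this step: 9.1 kcal/mol at B3LYP-D3(BJ)/def2-SVP; 9.6 kcal/mol at B3LYP-D3(BJ)/def2-TZVP; the move, +0.5 kcal/mol. For that change the class's median is +0.7 kcal/mol over 667 steps computed alike; eight of ten lie between +0.1 kcal/mol and +1.1 kcal/mol; this step lies inside that span. For a next step of this class computed alike: add the class's median to the barrier at B3LYP-D3(BJ)/def2-SVP and allow for 0.6 kcal/mol: in eight of ten or more of these steps the sum lay that near the barrier at B3LYP-D3(BJ)/def2-TZVP. This step's own sum, 9.8 kcal/mol, misses its barrier at B3LYP-D3(BJ)/def2-TZVP by 0.2 kcal/mol: within the allowance; with nothing added the two barriers lie 0.5 kcal/mol apart; this step is itself among the 667 steps counted.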